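`C[CH2:3][OH:5].COC(=O)OC[C:2](C)=[O:8]>>C[CH:3]=[O:5].COC(=O)OC[C@H:2](C)[OH:8]`

`C[CH2:3][OH:5].COC(C[C:2](C)=[O:8])OC>>C[CH:3]=[O:5].COC(C[C@H:2](C)[OH:8])OC`

The two reactions drawn here belong to one class: read from left to right, each is an uncatalysed transfer of two hydrogens from an alcohol to a carbonyl group.

Same in both: the alcohol is ethanol, with C3 as its carbinol carbon carrying H3 and O5, and with H5 on O5. The partner in both is a methyl ketone with C2 as the carbonyl carbon and O8 as the carbonyl oxygen, and its other side is a methylene carbon. The bond changes are shared as well. H3-C2 forms and H5-O8 forms, while H3-C3 breaks and O5-H5 breaks. C3-O5 rises to a double bond, and C2-O8 drops to a single bond.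

One group differs: the substituent on that methylene carbon. In the methoxycarbonyloxy member the methylene carbon bears the oxygen of a methyl carbonate. In the dimethoxymethyl member it bears an acetal carbon with two methoxy groups and one hydrogen. The methylene carbon is the neighbour of C2, so in both members the group stands one bond further out, not on a reacting atom but on a neighbour of one.

Ethanol gives acetaldehyde in both, with C3 and O5 as its aldehyde group. The ketone becomes a secondary alcohol, with the former H3 on C2 and the former H5 on O8. In the methoxycarbonyloxy member that product still carries the carbonate, in the dimethoxymethyl member the acetal.

No structure is optimised anew for the other kind of energy: geometries and harmonic frequencies are those of B3LYP-D3(BJ)/def2-SVP; which barrier is the lower is said only for gaps over 1.0 kcal/mol; for either member a barrier is the height above the separated molecules; the level and the medium stay the same throughout: B3LYP-D3(BJ)/def2-SVP, in the gas phase; for the free energies every molecule counts as an ideal gas at 1 atm and 298.15 K; from two separated molecules a barrier in free energy also counts the free motion that is lost when the two move as one at the saddle point, which the electronic energy leaves out.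

The methoxycarbonyloxy member comes to a barrier of 20.1 kcal/mol in electronic energy, the dimethoxymethyl member to one of 21.6 kcal/mol, a gap of 1.5 kcal/mol with the methoxycarbonyloxy member as the lower.

In free energy the calculation gives 29.7 kcal/mol for the methoxycarbonyloxy member and 30.9 kcal/mol for the dimethoxymethyl member, a gap of 1.2 kcal/mol with the methoxycarbonyloxy member as the lower.

The change from electronic energy to free energy moves the methoxycarbonyloxy member's barrier by +9.6 kcal/mol and the dimethoxymethyl member's by +9.3 kcal/mol; with its sign, as the dimethoxymethyl member's barrier less the methoxycarbonyloxy member's, the gap reads +1.5 kcal/mol and then +1.2 kcal/mol: a move of 0.3 kcal/mol.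

Across 250 counted pairs of 226 reactions in this class, the median size of a barrier's move is 9.8 kcal/mol, that of a gap's move 0.5 kcal/mol; 0.9 kcal/mol or less is the move of eight gaps in ten; 136 of the pairs have a gap that is called in electronic energy: in free energy the order is kept in 110 of these, turned round in none and too close to call in 26; the count takes in this pair too.

Turning to a further pair of the class, take the gap in electronic energy as the estimate of the gap in free energy, usually to within 0.9 kcal/mol; the barriers themselves move at least twice as far: 9.8 kcal/mol in the median against 0.5 kcal/mol; what is counted is what the change of the kind of energy does to a pair's gap, not the error of the harmonic treatment.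

Worked on this pair: a move of 0.3 kcal/mol, within the allowance of 0.9 kcal/mol; the methoxycarbonyloxy member has the lower barrier in electronic energy and in free energy alike: the order holds.

How often such an estimate holds was counted on some computed cases of the class; for further cases it may hold less often.

Outside that comparison, on the same geometries, the more reliable ωB97M-V/def2-TZVP gives electronic barriers of 28.9 kcal/mol for the methoxycarbonyloxy member and 30.5 kcal/mol for the dimethoxymethyl member.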